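`Cl[C:4]1=[CH:9][CH2:3]O[CH2:7]1`

Two bonds have to break here, H3-C3 and C7-H7, and one has to form, H3-H7. Look at the ring of `Cl[C:4]1=[CH:9][CH2:3]O[CH2:7]1`. C3 and C7 are the two ring carbons joined to the ring oxygen; each carries two hydrogens, and one from each pair leaves. C4 carries the chlorine, and the ring as drawn has one double bond, between C4 and C9. The ring has to reorganise as well: in the same step C3-C9 rises to a double bond, C4-C7 rises to a double bond, and C9-C4 drops to a single bond. The ring keeps its five atoms, the chlorine stays on C4, and what comes out is `Clc1ccoc1` and dihydrogen.

The step drawn here, read from left to right, is a loss of dihydrogen from a five-membered ring (a 1,4-elimination across the ring).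

The saddle point of this step and the minima on both sides were optimised at B3LYP-D3(BJ)/def2-SVP. Energies at ωB97X-D/def2-SVP and ωB97X-D/6-311+G(d,p) are single points on those geometries. That leaves two plain questions for anyone planning around this step. How high is the barrier to losing dihydrogen? How far does that number differ from level to level? What follows is electronic energy at B3LYP-D3(BJ)/def2-SVP in the gas phase wherever nothing else is named, with each barrier counted from the reactant at its lowest located minimum.

I take the shifts ahead of the barriers themselves. Keeping the basis set of the geometry and changing the functional, set against B3LYP-D3(BJ)/def2-SVP, ωB97X-D/def2-SVP//B3LYP-D3(BJ)/def2-SVP raises the barrier, counted from the reactant at its lowest located minimum, by 3.2 kcal/mol, both in electronic energy in the gas phase. Changing the basis set as well, set against B3LYP-D3(BJ)/def2-SVP, ωB97X-D/6-311+G(d,p)//B3LYP-D3(BJ)/def2-SVP raises the barrier, counted from the reactant at its lowest located minimum, by 4.5 kcal/mol, both in electronic energy in the gas phase.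

Now the barriers, in the same order, starting from the level of the geometry. Taking the two hydrogens off this ring carries a barrier in electronic energy above the reactant at its lowest located minimum at B3LYP-D3(BJ)/def2-SVP in the gas phase that comes to 52.6 kcal/mol. The same saddle point carries a barrier in electronic energy above the reactant at its lowest located minimum at ωB97X-D/def2-SVP//B3LYP-D3(BJ)/def2-SVP in the gas phase that comes to 55.8 kcal/mol. Last in the row stands a barrier in electronic energy above the reactant at its lowest located minimum at ωB97X-D/6-311+G(d,p)//B3LYP-D3(BJ)/def2-SVP in the gas phase that comes to 57.0 kcal/mol.

What separates the two sides of the equation, with the ring on the left and the two product molecules on the right? The calculation assigns the step a reaction energy of 15.1 kcal/mol in electronic energy between the separate, relaxed molecules of the two sides at B3LYP-D3(BJ)/def2-SVP in the gas phase. Next to it stands a reaction energy of 17.5 kcal/mol in electronic energy between the separate, relaxed molecules of the two sides at ωB97X-D/def2-SVP//B3LYP-D3(BJ)/def2-SVP in the gas phase. The row closes with a reaction energy of 18.0 kcal/mol in electronic energy between the separate, relaxed molecules of the two sides at ωB97X-D/6-311+G(d,p)//B3LYP-D3(BJ)/def2-SVP in the gas phase.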